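Read off the drawing `C[C:3]#[N+:8][CH-:5]/[C:6](C)=[N:2]/c1cc(F)cc(F)c1>>C[c:3]1[n:8][cH:5][c:6](C)[n:2]1-c1cc(F)cc(F)c1`: a methyl group sits on C3, another methyl group sits on C6, C5 carries one hydrogen, and N2 carries a phenyl ring with two fluorine atoms, each meta to the ring carbon bonded to N2.

The step drawn here, read from left to right, is a ring closure of a C-imidoyl nitrile ylide to an imidazole.

The reactant, `C[C:3]#[N+:8][CH-:5]/[C:6](C)=[N:2]/c1cc(F)cc(F)c1`, is an open chain. C3 is triply bonded to N8, N8 is singly bonded to C5, C5 is singly bonded to C6, and C6 is doubly bonded to N2. Two formal charges sit in the middle of that chain: plus on N8, minus on C5. The chain ends are C3 and N2, and neither bears a formal charge as drawn. C6-N2 is the carbon-nitrogen double bond of an imine unit, with C5 attached at its carbon.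

Reactant and product are isomers: nothing enters and nothing leaves. The one new bond is C3-N2, joining the two chain ends. No bond breaks as drawn, and the other changes are changes of order, read here from the product written with alternating bonds. C3-N8 goes from triple to double. C5-C6 rises to a double bond. C6-N2 drops to a single bond.

The product, `C[c:6]1[cH:5][n:8][c:3](C)[n:2]1-c1cc(F)cc(F)c1`, is a five-membered imidazole ring with no formal charges left. N2 is now a ring nitrogen bonded to C3, C6 and the aryl ring, while C3 stands between N2 and N8 and keeps its methyl group.

Barriers from the reactant at its lowest located minimum, in electronic energy, in the gas phase, on geometries optimised at B3LYP-D3(BJ)/def2-SVP.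

This step's barrier is 1.2 kcal/mol at B3LYP-D3(BJ)/def2-SVP and 0.9 kcal/mol at ωB97M-V/def2-TZVP: it moves by -0.3 kcal/mol.

In its class, 40 steps computed alike, the same change comes to -0.5 kcal/mol in the median and to between -0.9 kcal/mol and +1.0 kcal/mol in eight of ten: this step lies inside that span.

Between B3LYP-D3(BJ)/def2-SVP and ωB97M-V/def2-TZVP the class's median move is small, -0.5 kcal/mol: on a next step of this class computed alike it is the allowance that counts: 1.5 kcal/mol around the barrier at B3LYP-D3(BJ)/def2-SVP with the median added, as in eight of ten or more of these steps.

On this step itself 1.2 kcal/mol with the median added gives 0.7 kcal/mol, 0.2 kcal/mol from the 0.9 kcal/mol at ωB97M-V/def2-TZVP: within that allowance; with nothing added the two barriers lie 0.3 kcal/mol apart; this step is itself among the 40 steps counted.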